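`COC(=O)[C:2](C#N)=[N+:8]=[N-:1].[CH2:6]=[S:5]`

The question is what barrier and reaction energy each level of theory gives for the step below, and by how much each barrier differs from the barrier at the level at which the structures were optimised.

Start with the structures. C2 carries two groups, an ester group and a cyano group, and a double bond joins it to N8, with N1 at the end of the chain. N8 bears a positive formal charge and N1 a negative one. The other molecule has a double bond between a methylene end, C6, and the sulfur atom S5, with no further group on either. Drawn in full, the step is `COC(=O)[C:2](C#N)=[N+:8]=[N-:1].[CH2:6]=[S:5]>>COC(=O)[C@:2]1(C#N)[N:8]=[N:1][CH2:6][S:5]1`.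

The step drawn here, read from left to right, is a 1,3-dipolar cycloaddition of a diazo compound to a thiocarbonyl group.

Comparing the two sides, C2-S5 forms and N1-C6 forms. C2-N8 drops to a single bond, and S5-C6 drops to a single bond. The formal charges on N8 and N1 are gone in the product, a five-membered ring of C2, N8, N1, C6 and S5 that keeps the ester group and the cyano group on C2.

The saddle point and the minima on both sides were optimised at B3LYP-D3(BJ)/def2-SVP in the gas phase. Each further level below is a single point on those geometries. At the saddle point the reacting atoms form a ring of five atoms, and the arrangement is s-cis: the oxygen of the non-reacting carbonyl group on C2 lies on the same side of its bond to C2 as the double bond C2-N8.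

How high is the barrier to that saddle point, and what reaction energy does the step have? Unless something else is named, an energy here is an electronic energy at B3LYP-D3(BJ)/def2-SVP in the gas phase and a barrier is counted from the separated molecules. The calculation finds a 4.7 kcal/mol barrier in electronic energy above the separated molecules at B3LYP-D3(BJ)/def2-SVP in the gas phase. For the ring product against its two reactants, it arrives at a reaction energy that comes to -22.3 kcal/mol in electronic energy between the separate, relaxed molecules of the two sides at B3LYP-D3(BJ)/def2-SVP in the gas phase.

What do the other levels give for this saddle point, and by how much does each barrier differ from that one? Begin with B3LYP/6-31G(d). Single points on those geometries yield an 11.1 kcal/mol barrier in electronic energy above the separated molecules at B3LYP/6-31G(d)//B3LYP-D3(BJ)/def2-SVP in the gas phase. For the whole step, reactants to ring, the same geometries return a reaction energy that comes to -17.8 kcal/mol in electronic energy between the separate, relaxed molecules of the two sides at B3LYP/6-31G(d)//B3LYP-D3(BJ)/def2-SVP in the gas phase. From B3LYP-D3(BJ)/def2-SVP to B3LYP/6-31G(d)//B3LYP-D3(BJ)/def2-SVP the barrier, counted from the separated molecules, rises by 6.4 kcal/mol; both barriers are in electronic energy in the gas phase.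

Next in line stands M06-2X/6-31G(d), which has the basis set of the level before it. Here single points on the same geometries yield a 7.5 kcal/mol barrier in electronic energy above the separated molecules at M06-2X/6-31G(d)//B3LYP-D3(BJ)/def2-SVP in the gas phase. The two sides of the step are separated by a reaction energy that comes to -28.7 kcal/mol in electronic energy between the separate, relaxed molecules of the two sides at M06-2X/6-31G(d)//B3LYP-D3(BJ)/def2-SVP in the gas phase. From B3LYP-D3(BJ)/def2-SVP to M06-2X/6-31G(d)//B3LYP-D3(BJ)/def2-SVP the barrier, counted from the separated molecules, rises by 2.8 kcal/mol; both barriers are in electronic energy in the gas phase.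

The remaining name is ωB97X-D/6-311+G(d,p), with a basis set of its own. Single points on those geometries deliver a 10.7 kcal/mol barrier in electronic energy above the separated molecules at ωB97X-D/6-311+G(d,p)//B3LYP-D3(BJ)/def2-SVP in the gas phase. For reactants and ring the same geometries return a reaction energy that comes to -25.2 kcal/mol in electronic energy between the separate, relaxed molecules of the two sides at ωB97X-D/6-311+G(d,p)//B3LYP-D3(BJ)/def2-SVP in the gas phase. From B3LYP-D3(BJ)/def2-SVP to ωB97X-D/6-311+G(d,p)//B3LYP-D3(BJ)/def2-SVP the barrier, counted from the separated molecules, rises by 6.0 kcal/mol; both barriers are in electronic energy in the gas phase.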